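`C/[CH:6]=[N+:7](/C)[O-:9].C[C:8](C)=[CH:4]C(F)(F)F`

Two methyl groups sit on C8 of the alkene, and C4, the other alkene carbon, carries a hydrogen and a trifluoromethyl group. In the nitrone, C6 carries a methyl group and a hydrogen and is doubly bonded to N7, which bears a second methyl group and the formally negative O9. The formal positive charge stands on N7. The step as drawn is `C/[CH:6]=[N+:7](/C)[O-:9].C[C:8](C)=[CH:4]C(F)(F)F>>C[C@H:6]1[N:7](C)[O:9][C:8](C)(C)[C@H:4]1C(F)(F)F`. As drawn, from left to right, this step is a 1,3-dipolar cycloaddition of a nitrone to an alkene.

The drawing fixes which atoms meet. The new bond from C6 goes to C4, the carbon with the trifluoromethyl group, and the new bond from O9 goes to C8, the carbon with the two methyl groups. A ring of five atoms closes, running C6, N7, O9, C8, C4. C6-N7 drops to a single bond, and C4-C8 drops to a single bond. The product is neutral, with formal charges on neither N7 nor O9, and C6 and C4 are stereocentres in it. The transition state of this path is the exo one.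

Two conventions apply to the numbers from here on. Unless something else is named, an energy here is an electronic energy at B3LYP-D3(BJ)/def2-SVP in the gas phase and a barrier is counted from the complex of the two partners. By bond order is meant the Wiberg bond order in the IAO basis.

The atoms to watch are those of C6-C4 and O9-C8. 25% into the stretch of the path in which the bonds change, the electronic energy at B3LYP-D3(BJ)/def2-SVP in the gas phase stands at 14.0 kcal/mol above the complex of the two partners; C6-C4 is 2.60 Å long (bond order 0.11), O9-C8 is 2.33 Å long (0.13).

Where on this stretch does the transition state lie? The transition state comes at 51% of the stretch of the path in which the bonds change. How high does the path climb there? The calculation gives a barrier that comes to 19.2 kcal/mol in electronic energy above the complex of the two partners at B3LYP-D3(BJ)/def2-SVP in the gas phase. Beside it stands a barrier that comes to 22.2 kcal/mol in electronic energy above the complex of the two partners at ωB97M-V/def2-TZVP//B3LYP-D3(BJ)/def2-SVP in the gas phase. How far have the two new bonds come at that saddle point? The two forming bonds have made 38% of their change in bond order at the transition state, on average: by that measure (under 40% early, over 60% late) it is early; where it lies on the way, in per cent of the stretch, is another measure. Which of the two has come further? At the transition state, O9-C8 and C6-C4 are about equally far along.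

Along this step, the path has a single stage. Do C6-C4 and O9-C8 change together over the stretch, or one after the other? Along the path O9-C8 and C6-C4 change together. C6-C4 reaches half of its change at 59% of the stretch of the path in which the bonds change, and O9-C8 reaches half of its change at 59% of that stretch.

The same two atom pairs, C6 with C4 and O9 with C8, are the ones to read again on the far side of the saddle point. 97% into the stretch of the path in which the bonds change, the electronic energy at B3LYP-D3(BJ)/def2-SVP in the gas phase stands at 8.3 kcal/mol below the complex of the two partners; C6-C4 is 1.67 Å long (bond order 0.90), O9-C8 is 1.58 Å long (0.83). The path goes on beyond the point at 97% of that stretch: the energy there is still 9.8 kcal/mol above the minimum at the product end of the path. For the whole step the calculation finds a reaction energy of -18.1 kcal/mol in electronic energy between the minima at the two ends of the path at B3LYP-D3(BJ)/def2-SVP in the gas phase.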